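Take the step as drawn, and look at the groups on the reacting atoms: `FC(F)(F)OC[C:6](COC(F)(F)F)=[O+:9][O-:2].C[OH:3]>>C[O:3][C:6](COC(F)(F)F)(COC(F)(F)F)[O:9][OH:2]`. What sits on C6? You find two identical arms, each a methylene group bonded to an oxygen that carries a trifluoromethyl group, and C6 also has a double bond to O9. What is at the oxygen end? O9 bears a formal positive charge, and O2, bonded to O9, bears a formal negative charge. And the second molecule? It is methanol, with a methyl group and H3 both on O3.

As drawn, from left to right, this step is an addition of the O-H bond of a single water or alcohol molecule across a carbonyl oxide, computed in the gas phase.

Now read the right-hand side, where you have one neutral molecule in place of two. Which bonds are new there? You can count two. C6-O3 forms, which puts a methoxy group on C6, the carbon that bore the double bond. O2-H3 forms as well, which turns O2 into the hydroxyl end of a hydroperoxide chain running from C6 through O9. Which bond is gone? O3-H3 breaks, and that is the one bond lost. What happens to the double bond? C6-O9 drops to a single bond, a change that you count neither among the bonds formed nor among those broken. And the formal charges? As drawn, O9 and O2 carry none on the product side, and C6 has four single bonds.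

In this class two molecules become one; for both reaction energies the reactant side's energy is taken off the product side's: a difference between the separate, relaxed molecules of the two sides; the level is B3LYP-D3(BJ)/def2-SVP in the gas phase, for geometries and harmonic frequencies too; each species counts as an ideal gas at 1 atm, 298.15 K. A correction of +13.6 kcal/mol leads from this step's reaction energy of -50.5 kcal/mol in electronic energy to -36.9 kcal/mol in free energy. By itself the entropy term is +10.7 kcal/mol: of two molecules' translation and rotation only one molecule's is left in the product; beside the entropy term stands +2.9 kcal/mol of zero-point energy and thermal enthalpy. Leaving the class aside and counting all 22,021 computed steps in which two molecules become one, none larger than 28 non-hydrogen atoms, the median correction is +18.1 kcal/mol, four in five from +16.1 kcal/mol to +19.7 kcal/mol; where no class is known, add 18.1 kcal/mol to the electronic reaction energy and keep a margin of 2.0 kcal/mol. That margin comes from the classes counted, most of them cycloadditions, and does not hold for every class: many steps that join two molecules add only about 15 kcal/mol. The 95 steps counted for this class have their median correction at +15.4 kcal/mol, and four in five of the corrections lie between +13.6 kcal/mol and +16.6 kcal/mol; this step's own correction lies at the lower end of that range. The reaction energy in free energy of a further step of this class is estimated by its electronic reaction energy plus 15.4 kcal/mol, the margin being 1.8 kcal/mol, as far as that range reaches from the median; the margins told here describe the correction's spread, not the reaction energy's accuracy. Here the rule by the count of molecules yields -32.4 kcal/mol and the calculation -36.9 kcal/mol: a gap of 4.5 kcal/mol, outside that rule's margin of 2.0 kcal/mol. The class's rule on this step: -50.5 kcal/mol plus 15.4 kcal/mol gives -35.1 kcal/mol, 1.8 kcal/mol from the computed -36.9 kcal/mol, inside the class's margin of 1.8 kcal/mol; the nearer estimate is the class's.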